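`C[CH2:1][C@@H:6](C#N)[O:4][CH:5]=[O:9]`

On C6 of each ester sit the cyano group and the oxygen O4; O4 binds C5, and C5 bears the carbonyl oxygen O9. The neighbouring carbon C1 carries H1 and the group that varies. The methyl member runs `C[CH2:1][C@@H:6](C#N)[O:4][CH:5]=[O:9]>>C/[CH:1]=[CH:6]/C#N.[O:4]=[CH:5][OH:9]`, and the trifluoromethyl member runs `N#C[C@H:6]([CH2:1]C(F)(F)F)[O:4][CH:5]=[O:9]>>N#C/[CH:6]=[CH:1]/C(F)(F)F.[O:4]=[CH:5][OH:9]`.

As drawn, H1 passes from C1 to O9: H1-C1 and C6-O4 break and H1-O9 forms, while C1-C6 rises to a double bond, O4-C5 rises to a double bond and C5-O9 drops to a single bond. The reacting atoms C1, H1, O9, C5, O4 and C6 form a ring of six atoms at the transition state. The one change, methyl for trifluoromethyl, sits on C1, an atom that loses its bond to H1, next to C6, which loses its bond to O4.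

What would this change do to the barrier? The forecaster reasoned that heterolytic cleavage of the carbon-oxygen bond at C6 would be the dominant motion at the transition state. It reasoned that the trifluoromethyl group would withdraw electrons by induction and hinder that cleavage near a cationic centre. The methyl group was thought to stabilize the developing alkene. The forecaster concluded that the methyl member would have the lower barrier. It guessed a size for the gap as well.

Here the level is ωB97M-V/def2-TZVP//B3LYP-D3(BJ)/def2-SVP in the gas phase, energies are told in electronic energy and a barrier is measured from the reactant at its lowest located minimum, save where something else is named. The blind forecast that the methyl member would have the lower barrier does not hold: the barrier in electronic energy above the reactant at its lowest located minimum at ωB97M-V/def2-TZVP//B3LYP-D3(BJ)/def2-SVP in the gas phase for the trifluoromethyl member, 50.6 kcal/mol, is lower than that for the methyl member, 54.4 kcal/mol. On the size of the gap, the blind forecast of 3.0 kcal/mol for the gap by which the methyl member would lie below the other, both barriers taken in electronic energy above the reactant at its lowest located minimum at ωB97M-V/def2-TZVP//B3LYP-D3(BJ)/def2-SVP in the gas phase, came out 6.8 kcal/mol too large.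

How far apart do the two barriers lie? In the calculation, the barrier in electronic energy above the reactant at its lowest located minimum at ωB97M-V/def2-TZVP//B3LYP-D3(BJ)/def2-SVP in the gas phase of the methyl member lies 3.8 kcal/mol above that of the trifluoromethyl member.

What do the two transition states look like? Charges are IAO charges and bond orders are Wiberg bond orders in the IAO basis, at B3LYP-D3(BJ)/def2-SVP. The group stands on C1. The bond to ask about next is H1-C1. In the optimised structures, H1-C1 at the transition state of the trifluoromethyl member, 1.39 Å, is longer than that bond at the transition state of the methyl member, 1.29 Å. At the other end of the moving hydrogen, H1-O9 at the transition state of the methyl member, 1.34 Å, is longer than that bond at the transition state of the trifluoromethyl member, 1.22 Å. H1-C1 and H1-O9 are about equally far along at the transition state of the trifluoromethyl member.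

How does C6-O4 stand, the bond on the carbon with the cyano group? For that bond, C6-O4 at the transition state of the methyl member, 2.01 Å, is longer than that bond at the transition state of the trifluoromethyl member, 1.89 Å. The transition state is central in both members.

Which charges sit on the reacting atoms? At C1, the atom with the varied group, the charge on C1 at the transition state of the methyl member, -0.29 e, is more positive than that at the transition state of the trifluoromethyl member, -0.39 e. On the two oxygens, the charge on O4 at the transition state of the trifluoromethyl member, -0.40 e, is more positive than that at the transition state of the methyl member, -0.44 e, and the charge on O9 at the transition state of the trifluoromethyl member, -0.42 e, is more positive than that at the transition state of the methyl member, -0.45 e. The two members are about the same in the charge on H1 and the charge on C6, all at the transition state.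

Where does the step end? The reaction energy in electronic energy between the separate, relaxed molecules of the two sides at ωB97M-V/def2-TZVP//B3LYP-D3(BJ)/def2-SVP in the gas phase for the methyl member, 11.0 kcal/mol, is lower than that for the trifluoromethyl member, 14.8 kcal/mol.

Does the H1-C1 distance at the transition state go along with the barrier here?

In this pair the lower barrier in electronic energy above the reactant at its lowest located minimum at ωB97M-V/def2-TZVP//B3LYP-D3(BJ)/def2-SVP in the gas phase goes with the longer H1-C1 distance at the transition state.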